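You asked: how high is the barrier of this step, and what exactly does that number mean?

Start with the drawing: `Clc1cccc([C@@H:1]([CH:5]=[CH2:7])[O:6][C:3](C(Cl)(Cl)Cl)=[NH:9])c1>>Clc1cccc(/[CH:1]=[CH:5]/[CH2:7][NH:9][C:3](C(Cl)(Cl)Cl)=[O:6])c1`. C1 carries a chlorophenyl ring and a hydrogen, and it is bonded to O6 and to C5. C5 is the inner carbon of the vinyl group, and C7 is its methylene end. O6 links C1 to C3, and C3 bears the trichloromethyl group and the imine nitrogen N9. The step drawn here, read from left to right, is a [3,3]-sigmatropic rearrangement of an allylic imidate to an amide (the Overman type). Comparing the two sides, N9-C7 forms and O6-C1 breaks. C3-O6 rises to a double bond and C1-C5 rises to a double bond; N9-C3 drops to a single bond and C5-C7 drops to a single bond. At the transition state the reacting atoms form a ring of six atoms, in a chair.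

What would one guess from this alone? The forecaster reasoned that the breaking bond at C1 would leave a carbon stabilised by the aryl ring. It expected some charge separation at the transition state. It reasoned that such stabilisation would be modest without solvent, and that the shift would be concerted but somewhat polarized. The forecaster also expected the step to run downhill because an amide should be more stable than an imidate. It reasoned that the product alkene would gain from conjugation with the aryl ring.

Now we need a convention: the level is ωB97M-V/def2-TZVP//B3LYP-D3(BJ)/def2-SVP in the gas phase and the energies are given in electronic energy, unless something else is named; a barrier is counted from the reactant at its lowest located minimum. On that footing the step has a 33.4 kcal/mol barrier in electronic energy above the reactant at its lowest located minimum at ωB97M-V/def2-TZVP//B3LYP-D3(BJ)/def2-SVP in the gas phase. The blind forecast of 25.0 kcal/mol for the barrier in electronic energy above the reactant at its lowest located minimum at ωB97M-V/def2-TZVP//B3LYP-D3(BJ)/def2-SVP in the gas phase lies 8.4 kcal/mol under the calculated value.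

That is the bare electronic figure, so let us walk through the other kinds of energy. With zero-point energy, the step shows a 32.3 kcal/mol barrier in electronic energy with zero-point energy above the reactant at its lowest located minimum at ωB97M-V/def2-TZVP//B3LYP-D3(BJ)/def2-SVP in the gas phase. The enthalpy of activation is the heat content of the transition state minus that of the reactant, with zero-point energy and thermal motion counted in. Enthalpy brings a 32.0 kcal/mol barrier in enthalpy above the reactant at its lowest located minimum at ωB97M-V/def2-TZVP//B3LYP-D3(BJ)/def2-SVP in the gas phase. Going from electronic energy to enthalpy at B3LYP-D3(BJ)/def2-SVP in the gas phase lowers the barrier, counted from the reactant at its lowest located minimum, by 1.4 kcal/mol. Free energy then brings a 33.9 kcal/mol barrier in free energy (harmonic, 1 atm) above the reactant at its lowest located minimum at ωB97M-V/def2-TZVP//B3LYP-D3(BJ)/def2-SVP in the gas phase. Going from electronic energy to free energy (harmonic, 1 atm) at B3LYP-D3(BJ)/def2-SVP in the gas phase moves the barrier, counted from the reactant at its lowest located minimum, by 0.5 kcal/mol, which counts as about the same. Treating the low modes after Grimme gives a 33.1 kcal/mol barrier in free energy (low modes after Grimme, 1 atm) above the reactant at its lowest located minimum at ωB97M-V/def2-TZVP//B3LYP-D3(BJ)/def2-SVP in the gas phase. The other standard state appears in a 33.9 kcal/mol barrier in free energy (harmonic, 1 M) above the reactant at its lowest located minimum at ωB97M-V/def2-TZVP//B3LYP-D3(BJ)/def2-SVP in the gas phase and in a 33.1 kcal/mol barrier in free energy (low modes after Grimme, 1 M) above the reactant at its lowest located minimum at ωB97M-V/def2-TZVP//B3LYP-D3(BJ)/def2-SVP in the gas phase.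

You should also ask where the count starts. The path has a starting point of its own. Counted from there, the climb comes out as a 32.8 kcal/mol barrier in electronic energy above the minimum at the reactant end of the path at ωB97M-V/def2-TZVP//B3LYP-D3(BJ)/def2-SVP in the gas phase.

Finally, where does the step lead? The step has a reaction energy in electronic energy between the minima at the two ends of the path at ωB97M-V/def2-TZVP//B3LYP-D3(BJ)/def2-SVP in the gas phase that comes to -19.4 kcal/mol. The path also shows a reaction energy in electronic energy between the minima at the two ends of the path at B3LYP-D3(BJ)/def2-SVP in the gas phase that comes to -24.0 kcal/mol. The molecules show a reaction energy in electronic energy between the separate, relaxed molecules of the two sides at ωB97M-V/def2-TZVP//B3LYP-D3(BJ)/def2-SVP in the gas phase that comes to -18.9 kcal/mol. The blind forecast of -19.0 kcal/mol for the reaction energy in electronic energy between the separate, relaxed molecules of the two sides at ωB97M-V/def2-TZVP//B3LYP-D3(BJ)/def2-SVP in the gas phase lies 0.1 kcal/mol under the calculated value and counts as a hit.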